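`CC(=O)/[CH:4]=[N+:1](\C)[CH2-:9].CO[CH:3]=[CH2:8]>>CO[C@@H:3]1[C@H:4](C(C)=O)[N:1](C)[CH2:9][CH2:8]1`

`C/[N+:1]([CH2-:9])=[CH:4]\[C:6](C)=O.N#CC[CH:3]=[CH2:8]>>C[N:1]1[CH2:9][CH2:8][C@H:3](CC#N)[C@@H:4]1[C:6](C)=O`

As drawn, from left to right, either reaction is a 1,3-dipolar cycloaddition of an azomethine ylide to an alkene.

The single change between the two structures stands on C3: the methoxy member carries a methoxy group there, bound through its oxygen, and the cyanomethyl member carries a cyanomethyl group, bound through its methylene carbon, which holds the cyano group. The ylide is the same molecule in both members. Its chain runs from the methylene end C9, which has the formal negative charge, through N1, which bears a methyl group and the formal positive charge, to C4, which is double-bonded to N1 and bears an acetyl group. The alkene in each member has C3 as its substituted carbon and C8 as its terminal methylene. In both reactions two bonds form, C4-C3 and C9-C8, and none breaks as drawn; C3-C8 and N1-C4 each drop to a single bond. The varied group stands directly on C3, a reacting atom and one end of the new bond C4-C3. Each product is a neutral pyrrolidine whose ring of five atoms runs through N1, C4, C3, C8 and C9, with a methyl group on N1, the acetyl group on C4, the varied group on C3, and stereocentres at C3 and C4.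

Which barrier is the lower is said only for gaps over 1.0 kcal/mol; the kind of energy and the medium stay the same throughout: electronic energy, in the gas phase; each structure is the one optimised at B3LYP-D3(BJ)/def2-SVP, whatever the level of its energy; a barrier means, for both members, the height above the separated molecules. The members are compared by their endo transition states, and the exo ones are left out.

The barriers at M06-2X/def2-TZVP are 8.1 kcal/mol for the methoxy member and 3.7 kcal/mol for the cyanomethyl member; between the two lies a gap of 4.4 kcal/mol, the cyanomethyl member being the lower.

At ωB97M-V/def2-TZVP one finds a barrier of 7.3 kcal/mol for the methoxy member and of 3.1 kcal/mol for the cyanomethyl member, a gap of 4.2 kcal/mol with the cyanomethyl member as the lower.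

The methoxy member's barrier moves by -0.8 kcal/mol from M06-2X/def2-TZVP to ωB97M-V/def2-TZVP, the cyanomethyl member's by -0.6 kcal/mol; taken as the cyanomethyl member's barrier less the methoxy member's, the gap is -4.4 kcal/mol at M06-2X/def2-TZVP and -4.2 kcal/mol at ωB97M-V/def2-TZVP, a move of 0.2 kcal/mol.

Over 93 counted pairs, made of 110 reactions of this class, barriers move by 0.2 kcal/mol in the median, gaps by 0.2 kcal/mol, each taken without its sign; in eight of ten pairs the gap moves by 0.4 kcal/mol at most; where the gap is called at M06-2X/def2-TZVP, in 60 pairs, the order holds at ωB97M-V/def2-TZVP in 56, turns in none and is too close to call in 4; the count holds this pair too.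

Should a further pair of this class come up, carry the gap over from M06-2X/def2-TZVP to ωB97M-V/def2-TZVP unchanged and allow 0.4 kcal/mol, which covers eight cases of ten; a single barrier moves no further here than a gap: 0.2 kcal/mol in the median against 0.2 kcal/mol; what is counted is how the change of level carries through a pair, not the error of either level.

For this pair the gap's move is 0.2 kcal/mol: within the 0.4 kcal/mol of eight in ten; the cyanomethyl member has the lower barrier at M06-2X/def2-TZVP and at ωB97M-V/def2-TZVP alike: the order holds.

How often such an estimate holds was counted on some computed cases of the class; for further cases it may hold less often.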